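`[CH:3]#[N+:7][NH-:9].COC[C:1](C)=[S:4]`

The question: what happens to the barrier and to the transition state of this ring closure when one methyl group on C1 is exchanged for a methoxymethyl group?

The methoxymethyl member is drawn as `[CH:3]#[N+:7][NH-:9].COC[C:1](C)=[S:4]>>COC[C@:1]1(C)[NH:9][N:7]=[CH:3][S:4]1`, and the methyl member as `[CH:3]#[N+:7][NH-:9].C[C:1](C)=[S:4]>>C[C:1]1(C)[NH:9][N:7]=[CH:3][S:4]1`. In both, `[CH:3]#[N+:7][NH-:9]` meets a partner that holds a carbon-sulfur double bond between C1 and S4. At the reacting ends, C3 carries one hydrogen and N9 carries one hydrogen. C1 carries two methyl groups in `C[C:1](C)=[S:4]`, and one methyl group and one methoxymethyl group in `COC[C:1](C)=[S:4]`. The changed group stands directly on C1, an atom that gains a bond, and its oxygen is separated from C1 by one methylene carbon. Two bonds form, C3-S4 and N9-C1, S4-C1 drops to a single bond, C3-N7 drops from a triple to a double bond, and a ring of five atoms closes through C1, N9, N7, C3 and S4.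

Three things are open. What does the group on C1 do to the barrier? How does N9-C1, the new bond at the changed carbon, stand against C3-S4? Where does each member end?

For the energies, the level is ωB97M-V/def2-TZVP//B3LYP-D3(BJ)/def2-SVP in the gas phase and the energies are given in electronic energy, unless something else is named; a barrier is counted from the separated molecules. Across the pair, from the methyl member to the methoxymethyl member the barrier in electronic energy above the separated molecules at ωB97M-V/def2-TZVP//B3LYP-D3(BJ)/def2-SVP in the gas phase goes down by 2.1 kcal/mol, from -0.3 kcal/mol to -2.4 kcal/mol.

Now the two transition states, for which the bond orders are of Wiberg's kind, in the IAO basis, at B3LYP-D3(BJ)/def2-SVP. On their place along the path, the transition state is early in both members. The bond to ask about is the one that closes on C1, N9-C1, read beside C3-S4. In the methoxymethyl member, N9-C1 and C3-S4 are about equally far along at the transition state of the methoxymethyl member. Turning to the methyl member, C3-S4 and N9-C1 are about equally far along at the transition state of the methyl member. Set side by side, the two members are about the same in the mean share of their change in bond order that the two forming bonds have made, the share of its change in bond order that C3-S4 has made and the share of its change in bond order that N9-C1 has made, all at the transition state.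

How evenly do the two new bonds form in each member? The methoxymethyl member shows a synchronicity of 0.94 at the transition state of the methoxymethyl member, and the methyl member shows a synchronicity of 0.99 at the transition state of the methyl member.

The methoxymethyl member ends in `COC[C@]1(C)NN=CS1`, and the methyl member ends in `CC1(C)NN=CS1`. The reaction energy in electronic energy between the separate, relaxed molecules of the two sides at ωB97M-V/def2-TZVP//B3LYP-D3(BJ)/def2-SVP in the gas phase for the methoxymethyl member, -69.3 kcal/mol, is lower than that for the methyl member, -66.4 kcal/mol.

How far does the difference in barrier hang on the level of theory? The barrier in electronic energy above the separated molecules at B3LYP-D3(BJ)/def2-SVP in the gas phase for the methoxymethyl member, -6.7 kcal/mol, is lower than that for the methyl member, -3.4 kcal/mol.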